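Notes to self on this pair, starting from the drawing. `COC(=O)[N-:7][N+:9](C)=[CH2:8]` carries the ester group on the anionic nitrogen N7 and a methyl group on the cationic nitrogen N9, and its carbon end C8 is a bare methylene. C8 is double-bonded to N9, and N9 is single-bonded to N7, which gives a three-atom chain C8, N9, N7 with two open ends. `FC(F)(F)[C:2]#[CH:5]` has a triple bond between C2 and C5: C2 bears the trifluoromethyl group and C5 bears a hydrogen. The two ends of the chain must find the two carbons of that triple bond, and there are two ways to pair them up.

One way is `COC(=O)[N-:7][N+:9](C)=[CH2:8].FC(F)(F)[C:2]#[CH:5]>>COC(=O)[N:7]1[N:9](C)[CH2:8][CH:5]=[C:2]1C(F)(F)F`, the substituted carbon at nitrogen path: C8-C5 forms and N7-C2 forms. The other way is `COC(=O)[N-:7][N+:9](C)=[CH2:8].FC(F)(F)[C:2]#[CH:5]>>COC(=O)[N:7]1[N:9](C)[CH2:8][C:2](C(F)(F)F)=[CH:5]1`, the substituted carbon at carbon path: C8-C2 forms and N7-C5 forms. On both paths C8-N9 drops to a single bond and C2-C5 drops to a double bond. Both products are five-membered rings. The formal charges on N7 and N9 are gone in both. The trifluoromethyl carbon C2 ends up bonded to N7 on one path and to C8 on the other.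

The forecaster reasoned that the ester group would pull charge away from N7, and so mistook C8 for the most nucleophilic end, which in an azomethine imine like this one is the terminal nitrogen, N7. It reasoned that the trifluoromethyl group would concentrate the empty orbital of the triple bond on C5. On the forecaster's premises, C8 and C5 should then be the best-matched pair of ends. On the same premises, the reverse pairing should put C8 against a carbon less able to accept charge and force the deactivated N7 to do the early bonding. The forecaster expected that the substituted carbon at nitrogen path would win and that a definite gap would separate the two barriers.

Convention from here on: unless the sentence names something else, read every energy as electronic energy at ωB97M-V/def2-TZVP on geometries from B3LYP-D3(BJ)/def2-SVP in the gas phase and every barrier as measured from the separated molecules. The blind forecast that the substituted carbon at nitrogen path would have the lower barrier does not hold: the barrier in electronic energy above the separated molecules at ωB97M-V/def2-TZVP//B3LYP-D3(BJ)/def2-SVP in the gas phase on the substituted carbon at nitrogen path, 4.5 kcal/mol, is higher than that on the substituted carbon at carbon path, 0.4 kcal/mol. On the size of the gap, the blind forecast of 2.5 kcal/mol for the gap by which the substituted carbon at nitrogen path would lie below the other, both barriers taken in electronic energy above the separated molecules at ωB97M-V/def2-TZVP//B3LYP-D3(BJ)/def2-SVP in the gas phase, came out 6.6 kcal/mol too large.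

Side by side, the barrier in electronic energy above the separated molecules at ωB97M-V/def2-TZVP//B3LYP-D3(BJ)/def2-SVP in the gas phase of the substituted carbon at nitrogen path lies 4.1 kcal/mol above that of the substituted carbon at carbon path. The substituted carbon at carbon path is favoured over the substituted carbon at nitrogen path, of the paths computed.

Now the saddle points, and a note for them: by bond order is meant the Wiberg bond order in the IAO basis, at B3LYP-D3(BJ)/def2-SVP. On one side the optimised structure has lengths of 2.40 Å for C8-C2 and 2.20 Å for N7-C5 at the transition state of the substituted carbon at carbon path. N7-C5 and C8-C2 are about equally far along at the transition state of the substituted carbon at carbon path. The other saddle point has lengths of 2.29 Å for C8-C5 and 2.33 Å for N7-C2 at the transition state of the substituted carbon at nitrogen path.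

Where do the two structures stand along their paths? The transition state is early in both paths. For the progress of the new bonds, the mean share of their change in bond order that the two forming bonds have made at the transition state of the substituted carbon at carbon path, 21%, and that at the transition state of the substituted carbon at nitrogen path, 23%, are about the same. Setting the two new bonds of each path against each other, the synchronicity at the transition state of the substituted carbon at carbon path, 0.97, is larger than that at the transition state of the substituted carbon at nitrogen path, 0.87.

What about the products at the end of each path? In the calculation, the reaction energy in electronic energy between the separate, relaxed molecules of the two sides at ωB97M-V/def2-TZVP//B3LYP-D3(BJ)/def2-SVP in the gas phase on the substituted carbon at carbon path, -75.3 kcal/mol, is lower than that on the substituted carbon at nitrogen path, -68.8 kcal/mol.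

One more pair of barriers for later reference: the barrier in electronic energy above the separated molecules at B3LYP-D3(BJ)/def2-SVP in the gas phase on the substituted carbon at nitrogen path, -0.8 kcal/mol, is higher than that on the substituted carbon at carbon path, -4.5 kcal/mol.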